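The bonds to be made and broken can be read from the labelled reaction `C[c:6]1oc(=O)[cH:3][cH:1][cH:5]1.CO[C:7]#[C:8]C>>CO[C:7]1=[C:8](C)[C@@H:3]2C(=O)O[C@@:6]1(C)[CH:5]=[CH:1]2`. As drawn, from left to right, this step is a Diels-Alder reaction of a 2-pyrone with an alkyne. Two bonds form, C3-C8 and C6-C7, and none breaks outright. The pyrone `C[c:6]1[cH:5][cH:1][cH:3]c(=O)o1` is a six-membered ring holding one oxygen atom, with a carbonyl group on one side of that oxygen and a methyl-bearing carbon on the other. Its reacting atoms are C3, which carries a hydrogen and is bonded to the carbonyl carbon, and C6, which carries the methyl group and the ring oxygen. The partner `C[C:8]#[C:7]OC` is an alkyne with a methoxy group on C7 and a methyl group on C8. Drawn with localised bonds, the pyrone has double bonds at C3-C1 and C5-C6. C3-C1 drops to a single bond, and so does C5-C6, while C1-C5 rises to a double bond. C8-C7, a triple bond in the alkyne, drops to a double bond. The right side is one molecule, the bicyclic lactone `CO[C:7]1=[C:8](C)[C@H:3]2[CH:1]=[CH:5][C@:6]1(C)OC2=O`, which contains a new six-membered carbocycle. C3 and C6 are its bridgeheads, linked through C8 and C7, through C1 and C5, and through the lactone group. Electronic energies in the gas phase are used throughout; by reaction energy is meant the difference between the separate, relaxed molecules of the two sides; only the level of the energy changes: the geometries are those of B3LYP-D3(BJ)/def2-SVP. This step's reaction energy reads -39.6 kcal/mol at B3LYP-D3(BJ)/def2-SVP and -32.8 kcal/mol at B3LYP-D3(BJ)/def2-TZVP: the reaction energy shifts by +6.8 kcal/mol. For this class (389 counted steps), the shift has a median of +7.0 kcal/mol, eight of ten from +6.3 kcal/mol to +8.0 kcal/mol; among those counted, this step lies inside that span. Given a further step of the class, add 7.0 kcal/mol to its reaction energy at B3LYP-D3(BJ)/def2-SVP to estimate the one at B3LYP-D3(BJ)/def2-TZVP, usually to within 1.0 kcal/mol, as far as that span reaches from the median; such a margin covers the move from one level to the other and says nothing of the error left at the second. Worked on this step, -39.6 kcal/mol plus 7.0 kcal/mol makes -32.6 kcal/mol, where B3LYP-D3(BJ)/def2-TZVP gives -32.8 kcal/mol; the difference, 0.2 kcal/mol, is inside the margin.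

How often such an estimate holds was counted on some computed cases of the class; for further cases it may hold less often.

With the geometries unchanged, a better level, ωB97M-V/def2-TZVP, gives this step a reaction energy of -43.0 kcal/mol.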